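The ring of `[C-:4]#[N+:9][c:3]1cccc(Br)c1` carries two substituents, a bromine and the isocyano group, and they stand meta to each other. The isocyano group is attached through N9, which bears the formal positive charge and is triple-bonded to the terminal C4, which bears the formal negative charge. C3 is the ring carbon bonded to N9. In the product `[N:9]#[C:4][c:3]1cccc(Br)c1`, C3 is bonded to C4, and N9 is the terminal atom of the cyano group. The C3-N9 bond breaks and the C3-C4 bond forms.

The step drawn here, read from left to right, is a rearrangement of an isocyanide to a nitrile.

The forecaster pictured a shift in which C3 bridges C4 and N9. The forecaster reasoned that the pi system of the ring should ease this bridging. A bromine meta to C3 should act mainly by inductive withdrawal and should raise the barrier only slightly. The forecaster judged that aryl participation should place the barrier very slightly below that of a simple alkyl isocyanide. For the energy of the whole step, the forecaster reasoned that the true triple bond of the nitrile and its carbon-substituent bond should outweigh the charge separation and weaker bond to nitrogen of the isocyanide. It expected a downhill step and a slight further gain from conjugation of the nitrile with the ring. The meta bromine should have negligible influence on this difference.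

Unless something else is named, an energy here is an electronic energy at ωB97M-V/def2-TZVP on geometries from B3LYP-D3(BJ)/def2-SVP in the gas phase, and a barrier is counted from the reactant at its lowest located minimum. For the saddle point that links the two structures, the calculation finds a barrier in electronic energy above the reactant at its lowest located minimum at ωB97M-V/def2-TZVP//B3LYP-D3(BJ)/def2-SVP in the gas phase that comes to 37.3 kcal/mol. As for the height of this saddle point, the blind forecast of 37.0 kcal/mol for the barrier in electronic energy above the reactant at its lowest located minimum at ωB97M-V/def2-TZVP//B3LYP-D3(BJ)/def2-SVP in the gas phase lies 0.3 kcal/mol under the calculated value and counts as a hit. Comparing the two ends of the step yields a reaction energy of -19.5 kcal/mol in electronic energy between the separate, relaxed molecules of the two sides at ωB97M-V/def2-TZVP//B3LYP-D3(BJ)/def2-SVP in the gas phase. The blind forecast of -24.0 kcal/mol for the reaction energy in electronic energy between the separate, relaxed molecules of the two sides at ωB97M-V/def2-TZVP//B3LYP-D3(BJ)/def2-SVP in the gas phase lies 4.5 kcal/mol under the calculated value.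

The barrier can now be followed from one kind of energy to the next, starting from the bare electronic energy. Zero-point energy is the vibrational energy that a molecule keeps even in its lowest vibrational state. Including this term leaves a barrier in electronic energy with zero-point energy above the reactant at its lowest located minimum at ωB97M-V/def2-TZVP//B3LYP-D3(BJ)/def2-SVP in the gas phase that comes to 35.6 kcal/mol. Going from electronic energy to electronic energy with zero-point energy at B3LYP-D3(BJ)/def2-SVP in the gas phase lowers the barrier, counted from the reactant at its lowest located minimum, by 1.6 kcal/mol. The next kind is enthalpy, with a barrier in enthalpy above the reactant at its lowest located minimum at ωB97M-V/def2-TZVP//B3LYP-D3(BJ)/def2-SVP in the gas phase that comes to 35.5 kcal/mol. Going from electronic energy to enthalpy at B3LYP-D3(BJ)/def2-SVP in the gas phase lowers the barrier, counted from the reactant at its lowest located minimum, by 1.8 kcal/mol. Free energy then comes in, as a barrier in free energy (harmonic, 1 atm) above the reactant at its lowest located minimum at ωB97M-V/def2-TZVP//B3LYP-D3(BJ)/def2-SVP in the gas phase that comes to 35.8 kcal/mol. Going from electronic energy to free energy (harmonic, 1 atm) at B3LYP-D3(BJ)/def2-SVP in the gas phase lowers the barrier, counted from the reactant at its lowest located minimum, by 1.4 kcal/mol. Treating the low modes after Grimme gives a barrier in free energy (low modes after Grimme, 1 atm) above the reactant at its lowest located minimum at ωB97M-V/def2-TZVP//B3LYP-D3(BJ)/def2-SVP in the gas phase that comes to 35.8 kcal/mol. Going from electronic energy to free energy (low modes after Grimme, 1 atm) at B3LYP-D3(BJ)/def2-SVP in the gas phase lowers the barrier, counted from the reactant at its lowest located minimum, by 1.5 kcal/mol. A change of standard state brings a barrier in free energy (harmonic, 1 M) above the reactant at its lowest located minimum at ωB97M-V/def2-TZVP//B3LYP-D3(BJ)/def2-SVP in the gas phase that comes to 35.8 kcal/mol. With both treatments applied, the calculation arrives at a barrier in free energy (low modes after Grimme, 1 M) above the reactant at its lowest located minimum at ωB97M-V/def2-TZVP//B3LYP-D3(BJ)/def2-SVP in the gas phase that comes to 35.8 kcal/mol.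

The saddle point and the minima can also be taken, unchanged, to other levels of theory. The barrier in electronic energy above the reactant at its lowest located minimum in the gas phase, always with the saddle point and the minima on both sides as optimised at B3LYP-D3(BJ)/def2-SVP, comes to 42.3 kcal/mol at B3LYP-D3(BJ)/def2-SVP, 38.5 kcal/mol at M06-2X/6-31G(d), 38.0 kcal/mol at PBE0-D3(BJ)/def2-TZVP and 37.3 kcal/mol at ωB97M-V/def2-TZVP. In electronic energy in the gas phase, the change from B3LYP-D3(BJ)/def2-SVP to M06-2X/6-31G(d)//B3LYP-D3(BJ)/def2-SVP lowers the barrier, counted from the reactant at its lowest located minimum, by 3.8 kcal/mol. In electronic energy in the gas phase, the change from B3LYP-D3(BJ)/def2-SVP to PBE0-D3(BJ)/def2-TZVP//B3LYP-D3(BJ)/def2-SVP lowers the barrier, counted from the reactant at its lowest located minimum, by 4.3 kcal/mol.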